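I start with the drawing: `c1ccc([C:2]#[N+:4][S-:3])cc1.C[C:8]#[C:1]c1ccco1>>C[c:8]1[c:2](-c2ccccc2)[n:4][s:3][c:1]1-c1ccco1`. C2 carries the phenyl ring and is joined to N4. N4 is joined to S3. N4 bears the formal positive charge and S3 the formal negative charge. On the other partner, C1 and C8 are the two carbons of the triple bond. C1 carries the furan ring and C8 carries the methyl group. I pair the ends: C2-C8 forms and S3-C1 forms. The product has a new five-membered ring.

As drawn, from left to right, this step is a 1,3-dipolar cycloaddition of a nitrile sulfide to an alkyne.

How high should the barrier be? The forecaster reasoned that the dipole was unstable and high in energy. It thought that the gap to the alkyne was small. The forecaster expected the phenyl group to lower the dipole's reactivity slightly. It expected the internal alkyne to cost more than a terminal one.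

And the energy of reaction? The forecaster expected a strongly downhill step. It expected two pi bonds to give way to two sigma bonds. It reasoned that conjugation with the phenyl and furan rings would extend the stabilization of the new ring. It thought that the weak sulfur bonds would temper the release of energy, but that the instability of the dipole would outweigh them.

Now I commit to a setting. The setting, unless another is named: electronic energy, ωB97M-V/def2-TZVP//B3LYP-D3(BJ)/def2-SVP, the gas phase, with a barrier measured from the separated molecules.

I go to the saddle point. The calculation gives a barrier of 13.8 kcal/mol at ωB97M-V/def2-TZVP//B3LYP-D3(BJ)/def2-SVP in the gas phase, in electronic energy, above the separated molecules. The blind forecast of 13.0 kcal/mol for the barrier in electronic energy above the separated molecules at ωB97M-V/def2-TZVP//B3LYP-D3(BJ)/def2-SVP in the gas phase turned out 0.8 kcal/mol too low, which counts as a hit.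

I turn to other levels. One set of structures, the saddle point and the minima on both sides as optimised at B3LYP-D3(BJ)/def2-SVP, gives a barrier in electronic energy above the separated molecules in the gas phase of 9.9 kcal/mol at B3LYP-D3(BJ)/def2-SVP, 12.8 kcal/mol at B3LYP-D3(BJ)/def2-TZVP, 16.8 kcal/mol at ωB97X-D/def2-TZVP and 13.8 kcal/mol at ωB97M-V/def2-TZVP.

I compare two of them with the geometry's own level. From B3LYP-D3(BJ)/def2-SVP to B3LYP-D3(BJ)/def2-TZVP//B3LYP-D3(BJ)/def2-SVP the barrier, counted from the separated molecules, rises by 2.9 kcal/mol; both barriers are in electronic energy in the gas phase. From B3LYP-D3(BJ)/def2-SVP to ωB97X-D/def2-TZVP//B3LYP-D3(BJ)/def2-SVP the barrier, counted from the separated molecules, rises by 6.9 kcal/mol; both barriers are in electronic energy in the gas phase.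

Next I take the continuum media, one solvent at a time. At B3LYP-D3(BJ)/def2-SVP, in electronic energy, a conductor-like polarizable continuum model of toluene in place of the gas phase raises the barrier, counted from the separated molecules, by 1.2 kcal/mol. At B3LYP-D3(BJ)/def2-SVP, in electronic energy, the SMD (solvation model based on density) continuum model of toluene in place of the gas phase raises the barrier, counted from the separated molecules, by 3.0 kcal/mol. At B3LYP-D3(BJ)/def2-SVP, in electronic energy, a conductor-like polarizable continuum model of acetonitrile in place of the gas phase raises the barrier, counted from the separated molecules, by 2.1 kcal/mol. At B3LYP-D3(BJ)/def2-SVP, in electronic energy, the SMD (solvation model based on density) continuum model of acetonitrile in place of the gas phase raises the barrier, counted from the separated molecules, by 3.1 kcal/mol.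

Where does the step lead? I get a -67.0 kcal/mol reaction energy at B3LYP-D3(BJ)/def2-SVP in the gas phase, in electronic energy, between the minima at the two ends of the path. The step has a -76.7 kcal/mol reaction energy at ωB97M-V/def2-TZVP//B3LYP-D3(BJ)/def2-SVP in the gas phase, in electronic energy, between the minima at the two ends of the path. It also has a -83.5 kcal/mol reaction energy at ωB97M-V/def2-TZVP//B3LYP-D3(BJ)/def2-SVP in the gas phase, in electronic energy, between the separate, relaxed molecules of the two sides. The blind forecast of -66.0 kcal/mol for the reaction energy in electronic energy between the separate, relaxed molecules of the two sides at ωB97M-V/def2-TZVP//B3LYP-D3(BJ)/def2-SVP in the gas phase turned out 17.5 kcal/mol too high.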